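The forecaster could see the drawn structures and the list of bonds that change; no length, charge or energy from the calculation was in view. The reactant `C[CH:4](NCC(N)O)[OH:8]` carries on C4 a methyl group, a nitrogen substituent, the hydrogen H4 and the hydroxyl oxygen O8 with its hydrogen H8. In the step `C[CH:4](NCC(N)O)[OH:8]>>C[C:4](NCC(N)O)=[O:8].[H][H]` the bond H8-H4 forms, C4-H4 breaks, O8-H8 breaks, and C4-O8 rises to a double bond. The products are the amide `CC(=O)NCC(N)O` and dihydrogen. The reacting atoms form a ring of four atoms at the transition state.

From this the forecaster reasoned that a ring so small would push the two hydrogens toward each other at an unfavourable angle, so that the barrier should be high whatever the substituents. It reasoned further that the nitrogen on C4 should stabilise the developing carbonyl group of the amide, and that this should bring the barrier some way below what it would assign to a simple alcohol. For the geometry, the forecaster pictured the new bond between the two hydrogens as close to its final length at the saddle point. The oxygen-bound hydrogen was expected to be clearly stretched away from O8. The forecaster concluded that a transition state with such lengths would be product-like, and that it should be called late.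

Geometry comes first in the computed results. In the optimised reactant one finds O8-H8 at 0.97 Å at the reactant end of the path and C4-H4 at 1.12 Å. The saddle point has H8-H4 at 1.36 Å at the transition state, against H8-H4 at 0.76 Å at the product end of the path. For this distance between the two hydrogens, the blind forecast of 0.95 Å for H8-H4 at the transition state came out 0.41 Å too short. The same structure shows O8-H8 at 1.07 Å. The forecast of 1.35 Å for O8-H8 came out 0.28 Å too long. The third reacting distance is C4-H4 at 2.06 Å.

How much of each bond remains there is a question for the bond orders, with one convention to state: the bond orders are of Wiberg's kind, in the IAO basis and the charges are IAO charges, at B3LYP-D3(BJ)/def2-SVP. On that footing C4-H4 has covered 83% of the way to its product bond order at the transition state, while O8-H8 has covered 38% of the way to its product bond order and H8-H4 has covered 25% of the way to its product bond order. The carbon-oxygen bond of the ring has a C4-O8 bond order of 1.14. The hydrogen leaving C4 bears 0.06 e on H4 at the reactant end of the path and -0.51 e on H4 at the transition state; the carbon itself carries 0.22 e on C4 at the reactant end of the path and 0.47 e on C4 at the transition state. In the calculation the three forming and breaking bonds have made 49% of their change in bond order on average. As to where the saddle point lies on the path, the blind forecast that the transition state would be late does not hold: the saddle point is central.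

The energies remain, and their convention is this: barriers are counted from the minimum at the reactant end of the path; unless something else is named they are given in electronic energy, in the gas phase, at ωB97M-V/def2-TZVP//B3LYP-D3(BJ)/def2-SVP. The two ends of the path are linked by a reaction energy in electronic energy between the minima at the two ends of the path at ωB97M-V/def2-TZVP//B3LYP-D3(BJ)/def2-SVP in the gas phase that comes to -2.6 kcal/mol. Two other functionals were applied to the same geometries, giving a barrier of 55.8 kcal/mol in electronic energy above the minimum at the reactant end of the path at B3LYP-D3(BJ)/def2-SVP in the gas phase and a barrier of 63.7 kcal/mol in electronic energy above the minimum at the reactant end of the path at M06-2X/def2-TZVP//B3LYP-D3(BJ)/def2-SVP in the gas phase. The reference functional yields a barrier of 60.8 kcal/mol in electronic energy above the minimum at the reactant end of the path at ωB97M-V/def2-TZVP//B3LYP-D3(BJ)/def2-SVP in the gas phase. Concerning this height, the blind forecast of 77.0 kcal/mol for the barrier in electronic energy above the minimum at the reactant end of the path at ωB97M-V/def2-TZVP//B3LYP-D3(BJ)/def2-SVP in the gas phase came out 16.2 kcal/mol too high.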